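`[c:4]12c([nH:8][c:5](-[c:2]3[cH:6]cccc3)[c:10]2-[c:11]2[c:9](c(=S)[nH]c(=S)[nH:1]2)C#[N:3])ccc([cH:12]1)C`

Start at the methyl group on the benzene ring of this indole. The next carbon around that ring holds H12 and leads to C4, the fusion atom shared with the five-membered ring. That ring continues through C10 and C5 to N8, which carries its own hydrogen, and C5 holds a phenyl ring through C5-C2. From C10, the bond C10-C11 reaches a six-membered ring containing N1, thione groups, a further ring nitrogen and C9. That bond is the moving part. The origin of both geometries and energies is OrbMol v2, a neural network potential. Around C10-C11, C4 belongs to a fused ring, C5 bears an aryl ring, N1 bears a hydrogen and C9 bears a cyano group. The motion is a rotation about the bond that joins two aromatic rings, through the flat form.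

The forecaster read every flanking position of the bond as occupied, with the cyano group and the single hydrogen H1 on the dithione side, and the phenyl-bearing C5 and the peri hydrogen H12 on the indole side. The forecaster placed the starting rings far from coplanar, judging that crowding demanded this and that the phenyl could stack loosely over the electron-poor dithione ring. Exact perpendicularity was ruled out, the forecaster reasoned, as some conjugation survived and H1 could lean toward the phenyl pi cloud. In the flat passage the forecaster foresaw simultaneous contacts, C5 with its phenyl passing H1 and H12 passing the cyano carbon, and took the latter as the harder because H12 pointed almost straight at the cyano group. Relief was expected from the slim cyano group, from the five-membered ring splaying its substituents away from the bond, and from the phenyl turning its face to H1, a contact that might even be mildly attractive. The forecaster also pictured the central bond stretching, both rings buckling and the cyano group bending away from H12. Treating the case as a heavily substituted biaryl eased by a five-membered ring and a small hydrogen on nitrogen, the forecaster settled on a moderate barrier.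

Only this passage was computed, not the one that brings C5 past C9. In the starting form the angle between the two ring planes is about 50°, at the top of the barrier 0°, in the final form about 50°. On the twist at the start the forecaster said 70°, which is about 20° too wide. In the flat form C5 lines up with N1, and C4 with C9. Here C2 is the phenyl carbon attached to C5, and H1 sits on N1. At the top of the barrier, where C5 meets N1, C2···H1 is down to 1.94 Å. On the other edge, H12 sits on the benzene ring and N3 ends the cyano group. Where C4 passes C9, the nearest approach is H12···N3 at 2.12 Å. At the top of the barrier the torsion angle C5-C10-C11-C9 comes to 180°. C10-C11 is 1.46 Å in the starting form, 1.47 Å at the top of the barrier and 1.46 Å in the final form. The group joined through C5-C2 turns as well. The potential imitates ωB97M-V with def2-TZVPD.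

What does the passage cost? Values are gas-phase electronic energy, counted from the first minimum. The passage costs an 11.8 kcal/mol barrier. The path started from one initial conformer. For the barrier the guess came to 18.0 kcal/mol, 6.2 kcal/mol too high. The end minus the start comes to 0.0 kcal/mol, and the two count as level.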